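What could the forecaster see? The structures, the bonds that change, the level, the medium and what was asked. What could it not see? Any number of the calculation. I write the reaction down and read it myself: `c1cc(F)cc2nc(CC(C[C@@:4]([O-:10])([NH2+:7]CCC)OCC(F)(F)F)(C)C)n(Cc3ccc(S(C)(=O)=O)cc3)c12.[nH:8]1[c:6](=[O:2])cccc1>>c12c(ccc(F)c1)n(Cc1ccc(S(C)(=O)=O)cc1)c(n2)CC(C)(C[C@@:4]([NH:7]CCC)(OCC(F)(F)F)[OH:10])C.c1c[n:8][c:6](cc1)[OH:2]`

The step is a proton relay by way of 2-pyridone which converts a zwitterionic tetrahedral adduct into the neutral one.

I take the left side. In the substrate, N7 carries H7 and a positive charge. O10 carries a negative charge. Both sit on C4. The same carbon also bears the trifluoroethoxy group and a carbon chain. The pyridone is a six-membered ring. In it, H8 sits on N8, and O2 is double-bonded to C6.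

Now the right side. O10 carries the former H8 and N7 is neutral. O2 carries the former H7 and N8 bears no hydrogen. The pyridone has become a hydroxypyridine. I count the changes. Two bonds form: O10-H8 and H7-O2. Two break: N7-H7 and N8-H8.

What did the forecaster make of this? The forecaster reasoned that the separated charges would be very costly in the gas phase. It reasoned that neutralising them should be strongly downhill. The forecaster judged O10 to be by far the strongest base present. The forecaster assumed that N7-H7 would be an acidic proton. It expected the pyridone to be bound to both polar ends. The forecaster thought that little reorganisation would be needed. It judged the tautomer penalty small next to the gain from quenching the charges. The forecaster concluded that very little should hold the relay back.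

The forecaster also pictured the saddle point. It expected the driving force to be greatest at the oxyanion. The forecaster pictured H8 substantially shifted toward O10 on a shortened bond. It expected H7 to stay nearer N7. The growing negative charge on the pyridone should pull H7 across toward O2.

I turn to the calculation.

The neural network potential OrbMol v2 provided both energies and geometries.

The zero is the reactant-side minimum, in gas-phase free energy (low modes after Grimme, at 298 K and 1 atm); at the reactant end the molecules form a single complex.

I settle the energy of the step. The step as drawn has a -3.4 kcal/mol reaction energy between the two end minima, with the products together as one complex. Now the height. The computed climb is a barrier that comes to 1.5 kcal/mol. The blind forecast of 3.0 kcal/mol for the barrier turned out 1.5 kcal/mol too high. The start is one located arrangement of the partners, in one conformer, which need not be the lowest.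

Now the bonds. The Wiberg bond orders come from GFN2-xTB. At the two oxygens that keep their carbons, I read a C4-O10 bond order of 1.12 in the transition structure and an O2-C6 bond order of 1.36. For H8 I read an N8-H8 bond order of 0.37 and an O10-H8 bond order of 0.50.

I stay with H8 and go to its distances. N8 holds it with N8-H8 of length 1.05 Å at the reactant end of the path. The saddle point shows an N8-H8 length of 1.34 Å in the transition state and an O10-H8 distance of 1.16 Å in the transition state. The guess of 1.20 Å for O10-H8 was 0.04 Å too long. On the other side of the step stands an O10-H8 distance of 0.99 Å in the path's last minimum.

Over to H7. N7 holds it with N7-H7 at 1.05 Å in the path's first minimum. O2 holds it in the product with H7-O2 measuring 1.00 Å at the path's product end. The saddle point has an N7-H7 bond order of 0.62 at the transition state and an H7-O2 bond order of 0.26. Its distances for H7 are an N7-H7 distance of 1.14 Å in the transition structure and an H7-O2 distance of 1.39 Å at the saddle point. The guess of 1.35 Å for H7-O2 was 0.04 Å too short. The potential imitates ωB97M-V in def2-TZVPD. A fit to DFT on related steps lowered the energy of the saddle point by three tenths of a kcal/mol.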